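`C[C@:9]1(c2ccncc2)[CH2:2][O:1][C:4]1=O>>C[C:9](c1ccncc1)=[C:4]=O.[CH2:2]=[O:1]`

`C[C@:9]1(C2CCC2)[CH2:2][O:1][C:4]1=O>>C[C:9](C1CCC1)=[C:4]=O.[CH2:2]=[O:1]`

Read from left to right, both reactions drawn here are of one class: each is a [2+2] cycloreversion of a beta-lactone to a ketene and a carbonyl compound.

One change separates the two structures: the group on C9, which is 4-pyridyl in the 4-pyridyl member and cyclobutyl in the cyclobutyl member. The 4-pyridyl group is a pyridine ring joined through the carbon opposite its nitrogen. The cyclobutyl group is a saturated ring of four carbons, joined through one of them. Each reactant is a beta-lactone, a four-membered ring of one oxygen and three carbons. Going round it: O1 is bonded to C2, a methylene carbon; C2 to C9; C9 to C4; and C4, the carbonyl carbon, back to O1. C9 is quaternary, with a methyl group beside the changed group. In both members two ring bonds break, C9-C2 and O1-C4, and no new bond joins atoms that were apart. C9-C4 rises to a double bond, and so does C2-O1. The changed group therefore sits directly on a reacting atom, one that loses a bond. The products are a ketene, built from C9, C4 and the carbonyl oxygen and carrying the methyl and the changed group at C9, and formaldehyde, made of C2 and O1.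

The geometries come from B3LYP-D3(BJ)/def2-SVP for both kinds of energy, the harmonic frequencies from the same level; all barriers here come from one level, B3LYP-D3(BJ)/def2-SVP, in the gas phase; a barrier means, for both members, the height above the reactant at its lowest located minimum; no lower barrier is named where the two lie within 1.0 kcal/mol; 298.15 K and 1 atm, ideal gas, are the conditions of the free energies. In electronic energy the calculation gives 57.0 kcal/mol for the 4-pyridyl member and 60.9 kcal/mol for the cyclobutyl member, a gap of 3.9 kcal/mol with the 4-pyridyl member as the lower. The barriers in free energy are 52.2 kcal/mol for the 4-pyridyl member and 56.9 kcal/mol for the cyclobutyl member; the 4-pyridyl member's is the lower by 4.7 kcal/mol. Going from electronic energy to free energy, the barrier of the 4-pyridyl member moves by -4.8 kcal/mol, that of the cyclobutyl member by -4.0 kcal/mol: the gap (the cyclobutyl member's barrier less the 4-pyridyl member's) goes from +3.9 kcal/mol to +4.7 kcal/mol and so moves by 0.8 kcal/mol. With 170 pairs of 138 reactions of this class counted, barriers move by 3.4 kcal/mol in the median, gaps by 0.5 kcal/mol, each taken without its sign; in eight of ten pairs the gap moves by 0.8 kcal/mol at most; 129 of the pairs have a gap that is called in electronic energy: in free energy the order is kept in 115 of these, turned round in none and too close to call in 14; this pair is among those counted. Should a further pair of this class come up, what the gap is in electronic energy serves as the estimate in free energy, and 0.8 kcal/mol is what eight of ten keep within; a barrier by itself moves by 3.4 kcal/mol in the median, at least twice as far as a gap (0.5 kcal/mol); these numbers leave aside how near the harmonic treatment comes to the truth. Here the gap moves by 0.8 kcal/mol and so lies within the 0.8 kcal/mol that eight of ten keep; and the order stands: the lower barrier is the 4-pyridyl member's in electronic energy and in free energy.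

How often such an estimate holds was counted on some computed cases of the class; for further cases it may hold less often.

Outside that comparison, on the same geometries, the more reliable ωB97M-V/def2-TZVP gives electronic barriers of 64.2 kcal/mol for the 4-pyridyl member and 65.2 kcal/mol for the cyclobutyl member. By those values the two barriers are too close to rank.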